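The forecaster saw only the structures, the bonds that change, the level and the medium. It saw no number of the calculation. I start where it started, with the drawing.

Here is the step: `Brc1cc[n:7][c:1]([N:9]=[N+:6]=[N-:5])c1>>Brc1cc[n:7]2[n:5][n:6][n:9][c:1]2c1`.

The step drawn here, read from left to right, is an azide-tetrazole ring closure.

I read the left side. N9 is bonded to C1. The azide chain runs on from N9 to N6 and then to N5. N6 carries the formal plus charge and N5 the formal minus. N7 is the ring nitrogen bonded to C1. The chain end and N7 are the two atoms that must meet, so the new bond is N7-N5. Bromine stands on the ring carbon opposite N7.

Now the right side. The product has no formal charges. A five-membered ring shares a side with the six-membered ring. Its members are four nitrogens and one carbon. One bond forms and nothing breaks. Two more bonds stand on my list, C1-N9 and N6-N5. I commit to that list before I touch an energy.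

Next, the forecaster's reasoning. The forecaster reasoned that this closure would be a single pericyclic event. It reasoned that the lone pair on N7 would attack the azide terminus N5. The forecaster thought the framework would hold N7 and N5 in proximity. The main cost should be bending the azide toward N7. The forecaster argued that the bromine would make N7 a weaker donor. That should raise the barrier mildly. The forecaster guessed a barrier from these costs. It expected N7-N5 to be still some way from its final single-bond length. The forecaster expected a central transition state, with azide bending and bond formation both partly developed.

Now I leave the forecaster and open the calculation. The level is ωB97M-V/def2-TZVP//B3LYP-D3(BJ)/def2-SVP in the gas phase and the energies are given in free energy (harmonic, 1 M), unless something else is named; a barrier is counted from the minimum at the reactant end of the path.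

I want the saddle point itself. The calculation locates one with a single imaginary frequency of 279i cm-1. The path runs in one stage.

How high is it? The barrier in free energy (harmonic, 1 M) above the minimum at the reactant end of the path in the gas phase, always with the saddle point and the minima on both sides as optimised at B3LYP-D3(BJ)/def2-SVP, comes to 21.4 kcal/mol at B3LYP-D3(BJ)/def2-SVP, 21.6 kcal/mol at PBE0-D3(BJ)/def2-SVP, 22.7 kcal/mol at ωB97X-D/def2-SVP, 22.6 kcal/mol at ωB97X-D/def2-TZVP and 20.8 kcal/mol at ωB97M-V/def2-TZVP. The blind forecast of 24.0 kcal/mol for the barrier in free energy (harmonic, 1 M) above the minimum at the reactant end of the path at ωB97M-V/def2-TZVP//B3LYP-D3(BJ)/def2-SVP in the gas phase lies 3.2 kcal/mol over the calculated value.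

Where does the path end? The closed ring comes out with a reaction energy of -1.1 kcal/mol in free energy (harmonic, 1 M) between the minima at the two ends of the path at ωB97M-V/def2-TZVP//B3LYP-D3(BJ)/def2-SVP in the gas phase.

I turn to the geometry of the new bond. The optimised saddle point has N7-N5 measuring 1.97 Å at the transition state. The forecast of 1.95 Å for N7-N5 is 0.02 Å shorter than the calculated value and counts as a hit. The closed structure has N7-N5 measuring 1.35 Å at the product end of the path.

Lengths are one measure, and electrons are another. By bond order is meant the Wiberg bond order in the IAO basis, by charge the IAO charge, at B3LYP-D3(BJ)/def2-SVP.

The two atoms of the new bond come next. On N7 I read -0.32 e on N7 at the reactant end of the path and -0.18 e on N7 at the transition state. For N5 the pair is -0.12 e on N5 at the reactant end of the path and -0.06 e on N5 at the transition state.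

I go back to the bond itself. The calculation has an N7-N5 bond order of 0.46. N7-N5 has covered 37% of the way to its product bond order. The two order changes on my list stand at an N6-N5 bond order of 2.09 and a C1-N9 bond order of 1.19.

Where does that put the saddle point along the path? The blind forecast that the transition state would be central does not hold: this is an early transition state.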